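`COC[S@@+:5]([CH2-:4])[C:8](C)(C)[CH3:1]`

Sulfur S5 carries a positive charge and three carbon groups: the bare methylene C4 with the negative charge, a methoxymethyl group, and a tert-butyl group attached through its central carbon C8. C1 is one of the three methyl carbons on C8, and H1 is one of the hydrogens on C1. Drawn out, the step is `COC[S@@+:5]([CH2-:4])[C:8](C)(C)[CH3:1]>>COC[S:5][CH3:4].C[C:8](C)=[CH2:1]`. As drawn, from left to right, this step is an alpha',beta elimination of a free sulfonium ylide over five centres, the ylide carbon taking the beta hydrogen, giving an alkene and a sulfide. Reading the two sides, H1-C4 forms, H1-C1 breaks and C8-S5 breaks, while C1-C8 rises to a double bond. At the transition state S5, C4, H1, C1 and C8 form a ring of five atoms.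

The forecaster reasoned that an unstabilized C4 would be a very strong internal base. It expected the hydrogen transfer to go readily once the atoms reached the right geometry. A ring of five atoms should be comfortable enough for the transfer and the cleavage. The forecaster thought the two extra methyl groups on C8 would help the developing double bond. It judged the tertiary carbon-sulfur bond to be weak already. For the overall change the forecaster expected a strongly downhill step. It reasoned that a charge-separated reactant would become two neutral closed-shell molecules, a dialkyl sulfide and an alkene. It argued that a strong carbon-hydrogen bond and a carbon-carbon pi bond would release energy in exchange for a weak tertiary carbon-sulfur bond, but that tally is mistaken, since the step also breaks a carbon-hydrogen bond, H1-C1.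

Now for the height of the climb. What follows is electronic energy at ωB97M-V/def2-TZVP on geometries from B3LYP-D3(BJ)/def2-SVP in the gas phase, with each barrier counted from the reactant at its lowest located minimum, wherever nothing else is named. The calculation arrives at a barrier of 17.7 kcal/mol at ωB97M-V/def2-TZVP//B3LYP-D3(BJ)/def2-SVP in the gas phase, in electronic energy, above the reactant at its lowest located minimum. The blind forecast of 18.0 kcal/mol for the barrier in electronic energy above the reactant at its lowest located minimum at ωB97M-V/def2-TZVP//B3LYP-D3(BJ)/def2-SVP in the gas phase turned out 0.3 kcal/mol too high, which counts as a hit. The minimum at the reactant end of the path is a starting point of its own, and from there the climb comes out as a barrier of 17.7 kcal/mol at ωB97M-V/def2-TZVP//B3LYP-D3(BJ)/def2-SVP in the gas phase, in electronic energy, above the minimum at the reactant end of the path.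

The next thing to vary is the method. Level after level on the same structures (the saddle point and the minima on both sides, from B3LYP-D3(BJ)/def2-SVP), the barrier in electronic energy above the reactant at its lowest located minimum in the gas phase reads 8.8 kcal/mol at B3LYP-D3(BJ)/def2-SVP, 16.8 kcal/mol at M06-2X/def2-TZVP, 13.8 kcal/mol at PBE0-D3(BJ)/def2-TZVP, 14.8 kcal/mol at ωB97X-D/6-311+G(d,p) and 17.7 kcal/mol at ωB97M-V/def2-TZVP. Measured against the geometry's own level, in electronic energy in the gas phase, the change from B3LYP-D3(BJ)/def2-SVP to M06-2X/def2-TZVP//B3LYP-D3(BJ)/def2-SVP raises the barrier, counted from the reactant at its lowest located minimum, by 8.0 kcal/mol. Likewise, in electronic energy in the gas phase, the change from B3LYP-D3(BJ)/def2-SVP to PBE0-D3(BJ)/def2-TZVP//B3LYP-D3(BJ)/def2-SVP raises the barrier, counted from the reactant at its lowest located minimum, by 5.0 kcal/mol. Also, in electronic energy in the gas phase, the change from B3LYP-D3(BJ)/def2-SVP to ωB97X-D/6-311+G(d,p)//B3LYP-D3(BJ)/def2-SVP raises the barrier, counted from the reactant at its lowest located minimum, by 6.0 kcal/mol.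

Continuum solvent models come last among the things varied. At B3LYP-D3(BJ)/def2-SVP, in electronic energy, a conductor-like polarizable continuum model of acetonitrile in place of the gas phase moves the barrier, counted from the reactant at its lowest located minimum, by 0.7 kcal/mol: the two values count as about the same. Next, at B3LYP-D3(BJ)/def2-SVP, in electronic energy, the SMD (solvation model based on density) continuum model of acetonitrile in place of the gas phase raises the barrier, counted from the reactant at its lowest located minimum, by 1.1 kcal/mol. Then, at B3LYP-D3(BJ)/def2-SVP, in electronic energy, a conductor-like polarizable continuum model of toluene in place of the gas phase moves the barrier, counted from the reactant at its lowest located minimum, by 0.4 kcal/mol: the two values count as about the same. Lastly, at B3LYP-D3(BJ)/def2-SVP, in electronic energy, the SMD (solvation model based on density) continuum model of toluene in place of the gas phase moves the barrier, counted from the reactant at its lowest located minimum, by 0.3 kcal/mol: the two values count as about the same.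

The step ends at a reaction energy of -37.9 kcal/mol at ωB97M-V/def2-TZVP//B3LYP-D3(BJ)/def2-SVP in the gas phase, in electronic energy, between the minima at the two ends of the path. The path also carries a reaction energy of -41.5 kcal/mol at B3LYP-D3(BJ)/def2-SVP in the gas phase, in electronic energy, between the minima at the two ends of the path. The calculation adds a reaction energy of -33.5 kcal/mol at ωB97M-V/def2-TZVP//B3LYP-D3(BJ)/def2-SVP in the gas phase, in electronic energy, between the separate, relaxed molecules of the two sides. On where the step ends, the blind forecast of -38.0 kcal/mol for the reaction energy in electronic energy between the separate, relaxed molecules of the two sides at ωB97M-V/def2-TZVP//B3LYP-D3(BJ)/def2-SVP in the gas phase turned out 4.5 kcal/mol too low.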